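I start with what is drawn. Take the trimethylsiloxy member: `C[Si](C)(C)O/[CH:2]=[CH:5]/[CH:3]=[CH2:9].N#C[C:8]#[C:1]C#N>>C[Si](C)(C)O[C@@H:2]1[CH:5]=[CH:3][CH2:9][C:8](C#N)=[C:1]1C#N`. The trimethylsiloxy group sits on C2. Its oxygen joins C2 to a silicon with three methyl groups. C2 is one end of the diene chain C2, C5, C3, C9. The other end, C9, is a bare methylene. The partner is `N#C[C:8]#[C:1]C#N`: C1 and C8 share the triple bond, and each carries one cyano group.

Which bonds change? C9-C8 forms and C2-C1 forms. I count two new bonds, and the reacting atoms make a ring of six atoms at the transition state. C3-C5 rises to a double bond. C9-C3 and C5-C2 each drop to a single bond, and C1-C8 drops from a triple to a double bond.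

All four members share this. Only the group on C2 changes. In `[CH2:9]=[CH:3]/[CH:5]=[CH:2]/S(=O)(=O)c1ccccc1` the phenylsulfonyl group puts sulfur on C2. In `[CH2:9]=[CH:3]/[CH:5]=[CH:2]/C(C)(C)C` the tert-butyl group puts a carbon there, with three methyl groups on it. In `[CH2:9]=[CH:3]/[CH:5]=[CH:2]/Oc1ccccc1` the phenoxy group puts oxygen there again, and that oxygen also holds a benzene ring. That gives two members with oxygen on C2, one with sulfur and one with carbon.

What would these structures lead one to expect? The forecaster reasoned that two cyano groups would make the triple bond strongly electron-poor. It thought that the diene would act as the electron-rich partner. It expected the barrier to fall as the group on C2 pushed density into the diene, and to rise as the group pulled density out. It judged that the trimethylsiloxy oxygen would be the strongest donor of the set and should give the lowest barrier. It thought that the phenoxy oxygen would share its lone pair with the benzene ring and should come second. It expected that the tert-butyl group would be a weak donor and would sit clearly higher than both oxygen members. It reasoned that the phenylsulfonyl group would drain the diene and should give the highest barrier of all.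

I need energies now. The setting, unless another is named: electronic energy, ωB97M-V/def2-TZVP//B3LYP-D3(BJ)/def2-SVP, the gas phase, with a barrier measured from the separated molecules. The blind forecast that the barriers would rise in the order the trimethylsiloxy member, the phenoxy member, the tert-butyl member and the phenylsulfonyl member holds: in rising order of the barrier in electronic energy above the separated molecules at ωB97M-V/def2-TZVP//B3LYP-D3(BJ)/def2-SVP in the gas phase: the trimethylsiloxy member, 10.8 kcal/mol; the phenoxy member, 13.7 kcal/mol; the tert-butyl member, 16.6 kcal/mol; the phenylsulfonyl member, 21.8 kcal/mol. The calculation spans a range of 11.0 kcal/mol between the lowest and the highest value of the barrier in electronic energy above the separated molecules at ωB97M-V/def2-TZVP//B3LYP-D3(BJ)/def2-SVP in the gas phase in the series.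

Now the reaction energies, one quantity at a time. In rising order of the reaction energy in electronic energy between the separate, relaxed molecules of the two sides at ωB97M-V/def2-TZVP//B3LYP-D3(BJ)/def2-SVP in the gas phase: the phenylsulfonyl member, -71.5 kcal/mol; the tert-butyl member, -69.6 kcal/mol; the trimethylsiloxy member, -67.5 kcal/mol; the phenoxy member, -66.3 kcal/mol. Does the reaction energy go along with the barrier here?

Among the four members, in five of the six pairs that differ in both, the lower barrier in electronic energy above the separated molecules at ωB97M-V/def2-TZVP//B3LYP-D3(BJ)/def2-SVP in the gas phase goes with the higher reaction energy between the separate, relaxed molecules of the two sides, in the other one with the lower.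

Now I turn to the forming bond C9-C8. In rising order of the length of C9-C8 at the transition state: the trimethylsiloxy member, 2.14 Å, and the phenoxy member, 2.16 Å, and the tert-butyl member, 2.16 Å, about the same; the phenylsulfonyl member, 2.21 Å.

Next I want the bond orders and the charges. Charges are IAO charges and bond orders are Wiberg bond orders in the IAO basis, at B3LYP-D3(BJ)/def2-SVP. How far along are the bonds? The transition state is early in all four members. The two forming bonds have made 24% of their change in bond order on average at the transition state of the trimethylsiloxy member, and the two forming bonds have made 27% of their change in bond order on average at the transition state of the phenylsulfonyl member. The two forming bonds have made 26% of their change in bond order on average at the transition state of the tert-butyl member, and the two forming bonds have made 25% of their change in bond order on average at the transition state of the phenoxy member.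

How evenly do the two new bonds grow? In rising order of the synchronicity at the transition state: the trimethylsiloxy member, 0.56; the phenoxy member, 0.66; the tert-butyl member, 0.73; the phenylsulfonyl member, 0.83. Now the two members with oxygen on C2. At the transition state of the trimethylsiloxy member, C2-C1 is less advanced than C9-C8, and at the transition state of the phenoxy member, C9-C8 is further along than C2-C1.

Now the charges. I start at C1, the partner of C2 in the new bond. In rising order of the charge on C1 at the transition state: the trimethylsiloxy member, -0.09 e, and the phenoxy member, -0.08 e, and the tert-butyl member, -0.07 e, about the same; the phenylsulfonyl member, -0.04 e. Now the atom that carries the group. In rising order of the charge on C2 at the transition state: the phenylsulfonyl member, -0.33 e; the tert-butyl member, -0.06 e; the phenoxy member, 0.12 e; the trimethylsiloxy member, 0.15 e. Does the charge on C2 go along with the barrier here?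

Among the four members, the charge on C2 at the transition state becomes more negative as the barrier in electronic energy above the separated molecules at ωB97M-V/def2-TZVP//B3LYP-D3(BJ)/def2-SVP in the gas phase rises.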